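Exam question: for `C[C:10]1=[C:4](c2ccc(C#N)cc2)[CH2:11][CH:1]=[CH:7][CH2:6]1>>C[c:10]1[c:4](-c2ccc(C#N)cc2)[cH:11][cH:1][cH:7][cH:6]1.[H][H]`, where H11-H6 has to be made and H11-C11 and C6-H6 have to be broken, what sits at the reacting atoms, and what barrier does the calculation give for this step?

The step drawn here, read from left to right, is a loss of dihydrogen from a cyclohexa-1,4-diene to an arene.

H11-H6 is the one new bond, and it joins two atoms that stand on different carbons of the reactant `C[C:10]1=[C:4](c2ccc(C#N)cc2)[CH2:11][CH:1]=[CH:7][CH2:6]1`: H11 on C11 and H6 on C6. These two carbons lie opposite each other in the six-membered ring, with two ring atoms between them on either side. H11-C11 and C6-H6 break, and each of the two carbons is a methylene group of the ring: C11 lies between C4 and C1, C6 between C7 and C10. The double bonds of the reactant are C4-C10 and C7-C1. C4 carries a phenyl ring with a cyano group para to the link, and C10 carries a methyl group, which places each of these substituents on a neighbour of a methylene carbon. C1 and C7 each carry one hydrogen. C11-C4, C11-C1, C10-C6 and C6-C7 are single bonds in the reactant and gain double-bond character. What is new in the product `C[c:10]1[cH:6][cH:7][cH:1][cH:11][c:4]1-c1ccc(C#N)cc1` is the arene ring, in which C11 and C6 each bear one hydrogen; the other product is `[H][H]`.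

Barriers from the reactant at its lowest located minimum, in electronic energy, in the gas phase, on geometries optimised at B3LYP-D3(BJ)/def2-SVP.

Between B3LYP-D3(BJ)/def2-SVP and B3LYP-D3(BJ)/def2-TZVP this step's barrier moves by +0.5 kcal/mol: from 45.6 kcal/mol to 46.1 kcal/mol.

That move has a median of +0.4 kcal/mol in its class (100 steps computed alike) and runs from +0.2 kcal/mol to +0.6 kcal/mol in eight of ten: this step lies inside that span.

For a next step of this class computed alike, add the class's median to its barrier at B3LYP-D3(BJ)/def2-SVP and allow 0.2 kcal/mol either way for the barrier at B3LYP-D3(BJ)/def2-TZVP: eight of ten or more of the counted steps lay inside.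

This step's own barriers, 45.6 kcal/mol at B3LYP-D3(BJ)/def2-SVP and 46.1 kcal/mol at B3LYP-D3(BJ)/def2-TZVP, differ by 0.5 kcal/mol; adding the median gives 46.0 kcal/mol and leaves 0.1 kcal/mol: within the allowance.

This step belongs to the 100 steps counted.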